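Let us put the step on the board: `c1(C[N:7]2Cc3c(C2)cccc3)oc(cc1)[N+]([O-])=O.C(=C)[CH2:5][Br:2]>>c1cccc2c1C[N+:7]([CH2:5]C=C)(C2)Cc1ccc(o1)[N+](=O)[O-].[Br-:2]`. The forecaster's first thought: the lone pair on N7 should approach C5 from the side opposite Br2. The step is a substitution of halide by a tertiary amine.

What do we read off the drawing? N7 is the nitrogen of a five-membered ring fused to a benzene ring, and it also bears a methylene group attached to the nitrofuran. C5 is the methylene carbon of the allyl bromide, bonded to Br2 and to the vinyl group. Two bonds change: N7-C5 forms and C5-Br2 breaks. On the left, neither reactant carries a net charge; on the right stand a quaternary ammonium cation and a bromide anion.

The forecaster reasoned that separating those charges should be costly, and it expected a late transition state for that reason. The forecaster expected the vinyl group to help by overlap with the breaking and forming bonds, and it thought this should ease the barrier. N7 was thought to be a fairly good nucleophile because the ring would tie back its substituents and leave the lone pair exposed. The forecaster expected the nitrofurylmethyl group to reduce that nucleophilicity slightly by withdrawing some density. It reasoned that the same electron-poor ring could stabilize the departing bromide through close contacts. The forecaster concluded with one figure for the barrier. It pictured C5-Br2 clearly stretched at the transition state, and it expected N7-C5 to be fairly advanced but clearly longer than in the product.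

Now we turn to the calculation. OrbMol v2 (a neural network potential) gave the geometries and energies. Numbers mean gas-phase electronic energy, measured from the complex of the two partners, where nothing else is named.

How high is the saddle point? The calculation shows a barrier of 28.2 kcal/mol. The blind forecast of 16.0 kcal/mol for the barrier ended up 12.2 kcal/mol too low. The path was traced from one initial conformer.

Next we look at the bonds themselves. The charges and the Wiberg bond orders were taken from GFN2-xTB. Here we find N7-C5 with a bond order of 0.39 in the transition state and C5-Br2 with a bond order of 0.40. The same structure shows an angle N7-C5-Br2 of 162° at the saddle.

Now for the lengths, and we begin with the bond that breaks. We have a C5-Br2 separation of 1.96 Å at the start of the path and C5-Br2 measuring 2.60 Å in the transition state. The forecast of 2.50 Å for C5-Br2 ended up 0.10 Å too short.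

The bond that forms remains on the board. We read N7-C5 measuring 1.52 Å at the product end and N7-C5 measuring 1.96 Å in the transition structure. The guess of 2.05 Å for N7-C5 turned out 0.09 Å too long. The potential mimics ωB97M-V/def2-TZVPD.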